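Two bonds carry the step in `c1coc([C@@H:5]([CH:4]=[CH2:2])[O:9][C:7]#[N:1])n1`: N1-C2 forms and O9-C5 breaks. C5 bears the oxazole ring, the vinyl group made of C4 and C2, and the oxygen O9 of the cyanate group, whose carbon C7 is triply bonded to N1. In the same step C5-C4 rises to a double bond and C4-C2 drops to a single bond. C7-O9 rises to a double bond and N1-C7 drops to a double bond. The product is `c1coc(/[CH:5]=[CH:4]/[CH2:2][N:1]=[C:7]=[O:9])n1`, in which the nitrogen end of an isocyanate group sits on the methylene carbon C2. At the transition state the reacting atoms N1, C2, C4, C5, O9 and C7 form a ring of six atoms. How high is the saddle point, and how does the answer depend on the kind of energy that is quoted and on the point from which it is counted? A convention comes before any energy: what follows is electronic energy at ωB97M-V/def2-TZVP on geometries from B3LYP-D3(BJ)/def2-SVP in the gas phase wherever nothing else is named, with each barrier counted from the reactant at its lowest located minimum. For this saddle point the calculation finds a barrier in electronic energy above the reactant at its lowest located minimum at ωB97M-V/def2-TZVP//B3LYP-D3(BJ)/def2-SVP in the gas phase that comes to 14.6 kcal/mol. The vibrational terms are then taken in turn. With the zero-point term, going from electronic energy to electronic energy with zero-point energy at B3LYP-D3(BJ)/def2-SVP in the gas phase moves the barrier, counted from the reactant at its lowest located minimum, by 0.9 kcal/mol, which counts as about the same. With the thermal terms, going from electronic energy to enthalpy at B3LYP-D3(BJ)/def2-SVP in the gas phase lowers the barrier, counted from the reactant at its lowest located minimum, by 1.2 kcal/mol. The free energy of activation is the difference in free energy between the transition state and the chosen starting point, and it is the quantity that enters the rate constant in transition state theory. In the harmonic treatment the computed value is a barrier in free energy (harmonic, 1 atm) above the reactant at its lowest located minimum at ωB97M-V/def2-TZVP//B3LYP-D3(BJ)/def2-SVP in the gas phase that comes to 14.8 kcal/mol. What does another treatment of the low modes do to this quantity? The result is a barrier in free energy (low modes after Grimme, 1 atm) above the reactant at its lowest located minimum at ωB97M-V/def2-TZVP//B3LYP-D3(BJ)/def2-SVP in the gas phase that comes to 14.3 kcal/mol. Changing the standard state leaves a barrier in free energy (low modes after Grimme, 1 M) above the reactant at its lowest located minimum at ωB97M-V/def2-TZVP//B3LYP-D3(BJ)/def2-SVP in the gas phase that comes to 14.3 kcal/mol. There remains the starting point of the count. The reactant is one molecule, and the path from the saddle point ends in a minimum of its own on the reactant side. Counted from there, the climb is a barrier in electronic energy above the minimum at the reactant end of the path at ωB97M-V/def2-TZVP//B3LYP-D3(BJ)/def2-SVP in the gas phase that comes to 14.6 kcal/mol.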